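Start with the groups on the reacting atoms, and read them off the drawing: `C/[N+:9]([O-:8])=[CH:2]/c1cccs1.CO[CH:3]=[CH2:7]>>CO[C@H:3]1[O:8][N:9](C)[C@@H:2](c2cccs2)[CH2:7]1`. What sits where? In the left partner, C2 carries a hydrogen and a thienyl ring. Its neighbour N9 carries a methyl group and O8, and you see a positive formal charge on N9 and a negative one on O8. In the right partner, C3 carries the methoxy group and C7 is a methylene end.

Which bonds must change? Two bonds form, C2-C7 and O8-C3. C2-N9 and C7-C3 each drop to a single bond. Follow the atoms round and you can see that O8, N9, C2, C7 and C3 close a five-membered ring in the product. The methoxy group stays on C3, the methyl group on N9 and the thienyl ring on C2.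

As drawn, from left to right, this step is a 1,3-dipolar cycloaddition of a nitrone to an alkene.

Where do the structures come from? The saddle point and the minima on both sides were optimised at B3LYP-D3(BJ)/def2-SVP, in the gas phase, and every other level here is a single point on those geometries. At that saddle point the reacting atoms form a ring of five atoms, and its shape is exo. What is open for you now? How high is the barrier at each level, and how far apart do the levels put it?

Unless something else is named, an energy here is an electronic energy at B3LYP-D3(BJ)/def2-SVP in the gas phase and a barrier is counted from the complex of the two partners. Take the level that found the saddle point, where the calculation gives a barrier of 18.4 kcal/mol at B3LYP-D3(BJ)/def2-SVP in the gas phase, in electronic energy, above the complex of the two partners. Now keep the structures and change the level: you get a barrier of 16.4 kcal/mol at PBE0-D3(BJ)/def2-SVP//B3LYP-D3(BJ)/def2-SVP in the gas phase, in electronic energy, above the complex of the two partners. And the third level? It yields a barrier of 19.7 kcal/mol at ωB97X-D/def2-SVP//B3LYP-D3(BJ)/def2-SVP in the gas phase, in electronic energy, above the complex of the two partners.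

Now the reaction energies, in the same order of levels. You start from a -19.6 kcal/mol reaction energy at B3LYP-D3(BJ)/def2-SVP in the gas phase, in electronic energy, between the minima at the two ends of the path. The next level gives a -27.8 kcal/mol reaction energy at PBE0-D3(BJ)/def2-SVP//B3LYP-D3(BJ)/def2-SVP in the gas phase, in electronic energy, between the minima at the two ends of the path. The third level yields a -28.7 kcal/mol reaction energy at ωB97X-D/def2-SVP//B3LYP-D3(BJ)/def2-SVP in the gas phase, in electronic energy, between the minima at the two ends of the path.

Back to the barrier, then. What separates each level from the level of the geometry? Going from B3LYP-D3(BJ)/def2-SVP to PBE0-D3(BJ)/def2-SVP//B3LYP-D3(BJ)/def2-SVP, in electronic energy in the gas phase, lowers the barrier, counted from the complex of the two partners, by 2.0 kcal/mol. And for the remaining level? Going from B3LYP-D3(BJ)/def2-SVP to ωB97X-D/def2-SVP//B3LYP-D3(BJ)/def2-SVP, in electronic energy in the gas phase, raises the barrier, counted from the complex of the two partners, by 1.3 kcal/mol.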